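`[H]/N=C\[C:6](=[CH2:5])[CH:7](N)[NH:2]C`

An amino group and a methylamino group share C7, a carbon that also bears one hydrogen, and the neighbouring C6 carries an imine group and a double bond to the methylene carbon C5: `[H]/N=C\[C:6](=[CH2:5])[CH:7](N)[NH:2]C>>[H]/N=C\[C:6]1([NH:2]C)[CH2:5][CH:7]1N`. A carbon-carbon bond forms, a carbon-nitrogen bond forms, a carbon-nitrogen bond breaks and a carbon-carbon double bond becomes a single bond: this pattern the step shares with the other members of its class, steps that start from one molecule, all from two public data sets, all recomputed alike. In the steps of one class the same bonds change and the same ones share an atom; the members have at most 10 non-hydrogen atoms. The reactant is an acyclic molecule with eight non-hydrogen atoms, and the product is its isomer. C6 is the branching point of the reactant, bonded to C5, to C7 and to the imine carbon. N2 is the nitrogen of the methylamino group; it bears one hydrogen and the methyl group, and its third bond runs to C7. The C7-N2 bond breaks and the new bond N2-C6 forms, which places the methylamino group on the neighbouring carbon. In the same step C7-C5 forms, joining the methylene carbon to the carbon that held the methylamino group, and C6-C5 drops to a single bond. At the saddle point C5, C6, N2 and C7 form a ring of four atoms. New in the product is a cyclopropane ring made of C5, C6 and C7: C6 now bears the methylamino group and the imine group, C7 the amino group and one hydrogen, and C5 two hydrogens. Gas phase, electronic energies, barriers from the minimum at the reactant end of the path; the geometries come from B3LYP-D3(BJ)/def2-SVP. 74.7 kcal/mol at M06-2X/def2-TZVP, 73.4 kcal/mol at ωB97M-V/def2-TZVP: this step's barrier moves by -1.3 kcal/mol between the two. For that change the class's median is -1.1 kcal/mol over 182 steps computed alike; eight of ten lie between -2.2 kcal/mol and -0.2 kcal/mol; this step lies inside that span. For a next step of this class computed alike, add the class's median to its barrier at M06-2X/def2-TZVP and allow 1.1 kcal/mol either way for the barrier at ωB97M-V/def2-TZVP: eight of ten or more of the counted steps lay inside. This step's own barriers, 74.7 kcal/mol at M06-2X/def2-TZVP and 73.4 kcal/mol at ωB97M-V/def2-TZVP, differ by 1.3 kcal/mol; once the median is added the distance is 0.2 kcal/mol (the sum: 73.6 kcal/mol): within the allowance. This step belongs to the 182 steps counted.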